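Start with the groups on and next to the reacting atoms, as drawn here: `N#C[C:5]1=[C:4](C#N)[C@H:7]2[CH2:9][CH2:3][C@@H:10]1[CH:1]=[C:6]2Cl>>N#C[c:5]1[c:4](C#N)[cH:7][c:6](Cl)[cH:1][cH:10]1.[CH2:9]=[CH2:3]`. The step drawn here, read from left to right, is a retro-Diels-Alder loss of an alkene from a bicyclooctadiene to an arene. What sits on the reacting atoms? On the left you have one molecule, and in it C7 and C10 are bridgehead carbons, each with one hydrogen, while C9 and C3 are methylene carbons with two hydrogens each. And next door? C7 has C4, which bears a cyano group, and C6, which bears the chlorine. C10 has C5, which bears the other cyano group, and C1, which bears a hydrogen. On the right you have two molecules. One is a benzene ring with cyano groups on the neighbouring carbons C4 and C5, chlorine on C6, and hydrogens on C7, C1 and C10. The other is ethene, made of C9 and C3. Which bonds are gone? C7-C9 and C10-C3 break. Which are new? No pair of atoms is newly joined: C3-C9 rises to a double bond, and the double bonds C4-C5 and C1-C6 of the left side, with C7-C4, C7-C6, C5-C10 and C10-C1, become the bonds of the arene ring.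

Reaction energies are differences between the separate, relaxed molecules of the two sides; electronic energies in the gas phase are used throughout; only the level of the energy changes: the geometries are those of B3LYP-D3(BJ)/def2-SVP. From M06-2X/def2-TZVP to ωB97M-V/def2-TZVP this step's reaction energy goes from 3.9 kcal/mol to 6.8 kcal/mol: a shift of +2.9 kcal/mol. Over 149 counted steps of this class, the median shift is +3.3 kcal/mol, with eight of ten between +2.9 kcal/mol and +3.8 kcal/mol; this step is among those counted and lies at the lower end of that span. With a further step of this class in hand, the class's rule gives its reaction energy at ωB97M-V/def2-TZVP as the one at M06-2X/def2-TZVP plus 3.3 kcal/mol, with a margin of 0.5 kcal/mol (how far the span above reaches from its median); it is the shift's spread that the margin measures: how near either level comes to the true value is another matter. This step by the rule: 3.9 kcal/mol plus 3.3 kcal/mol comes to 7.2 kcal/mol; at ωB97M-V/def2-TZVP the calculation gives 6.8 kcal/mol, 0.4 kcal/mol away, inside the margin.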